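Two bonds have to be made in `CC(=O)/[CH:8]=[N+:3](/C)[O-:5].CCCC[C:2]#[CH:7]>>CCCC[C:2]1=[CH:7][C@@H:8](C(C)=O)[N:3](C)[O:5]1`: C8-C7 and O5-C2. As drawn, no bond breaks outright: C8-N3 drops to a single bond, and C7-C2 goes from a triple to a double bond. The product carries a ring of five atoms, C2, C7, C8, N3 and O5, with the butyl chain on C2, the acetyl group on C8 and the methyl group on N3.

The step drawn here, read from left to right, is a 1,3-dipolar cycloaddition of a nitrone to an alkyne.

What has to be known before any height can be trusted? To begin with, where the structures come from. The saddle point and the minima on both sides were optimised at B3LYP-D3(BJ)/def2-SVP in gas phase, and every other level here is a single point on those structures. At the saddle point the reacting atoms form a ring of five atoms, and the structure is s-trans: the carbonyl group on C8 has its oxygen on the side of its bond to C8 away from C8-N3.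

Two questions stay open. How high is the barrier at the level of the optimisation? And how far does that number differ from level to level on these structures?

Unless something else is named, an energy here is an electronic energy at B3LYP-D3(BJ)/def2-SVP in the gas phase and a barrier is counted from the separated molecules. The optimised saddle point lies at a barrier that comes to 7.8 kcal/mol above the separated molecules, in electronic energy at B3LYP-D3(BJ)/def2-SVP in the gas phase.

Can one number stand alone? A sceptic asks for the others. The first single point, on the same basis set, gives a barrier that comes to 15.7 kcal/mol above the separated molecules, in electronic energy at B3LYP/def2-SVP//B3LYP-D3(BJ)/def2-SVP in the gas phase. The second yields a barrier that comes to 8.8 kcal/mol above the separated molecules, in electronic energy at M06-2X/6-31G(d)//B3LYP-D3(BJ)/def2-SVP in the gas phase. The third delivers a barrier that comes to 9.8 kcal/mol above the separated molecules, in electronic energy at PBE0-D3(BJ)/def2-TZVP//B3LYP-D3(BJ)/def2-SVP in the gas phase.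

The other end of the path needs the same scrutiny: how much energy separates the two sides? The level of the optimisation has a reaction energy of -48.9 kcal/mol between the separate, relaxed molecules of the two sides, in electronic energy at B3LYP-D3(BJ)/def2-SVP in the gas phase. The first single point has a reaction energy of -41.4 kcal/mol between the separate, relaxed molecules of the two sides, in electronic energy at B3LYP/def2-SVP//B3LYP-D3(BJ)/def2-SVP in the gas phase. The second comes out with a reaction energy of -55.7 kcal/mol between the separate, relaxed molecules of the two sides, in electronic energy at M06-2X/6-31G(d)//B3LYP-D3(BJ)/def2-SVP in the gas phase. The third arrives at a reaction energy of -51.4 kcal/mol between the separate, relaxed molecules of the two sides, in electronic energy at PBE0-D3(BJ)/def2-TZVP//B3LYP-D3(BJ)/def2-SVP in the gas phase.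

What remains is the size of each shift, counted against the level of the optimisation. From B3LYP-D3(BJ)/def2-SVP to B3LYP/def2-SVP//B3LYP-D3(BJ)/def2-SVP the barrier, counted from the separated molecules, rises by 7.9 kcal/mol; both barriers are in electronic energy in the gas phase. For the third single point, from B3LYP-D3(BJ)/def2-SVP to PBE0-D3(BJ)/def2-TZVP//B3LYP-D3(BJ)/def2-SVP the barrier, counted from the separated molecules, rises by 2.0 kcal/mol; both barriers are in electronic energy in the gas phase.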